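`CC(C)[C:6]1=[CH:3][C:4](=O)[C@@H:1]1[Si](C)(C)C`

On the ring as drawn, an isopropyl group sits on C6 and a trimethylsilyl group sits on C1. C1 also carries one hydrogen, and the drawing makes it a stereocentre. C3, the other ring neighbour of C6, carries one hydrogen and no further group. C4 is the ketone carbon, and it has C3 on one side and C1 on the other. The silicon therefore stands on the carbon directly beside the ketone carbon, while the isopropyl group stands on the end of the ring double bond that is bonded to C1.

The starting material, `CC(C)C1=CC(=O)[C@@H]1[Si](C)(C)C`, is a ketone built on a four-membered ring of carbon atoms, with one carbon-carbon double bond in the ring. Nothing is added in this reaction and nothing leaves, so reactant and product are made of the same atoms: `CC(C)[C:6]1=[CH:3][C:4](=O)[C@@H:1]1[Si](C)(C)C>>CC(C)/[C:6]([CH:3]=[C:4]=O)=[CH:1]\[Si](C)(C)C`.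

The ring opens where C4-C1 breaks. In the same step, C4-C3 rises to a double bond, C6-C1 rises to a double bond, and C3-C6 drops to a single bond.

The product, `CC(C)/[C:6]([CH:3]=[C:4]=O)=[CH:1]\[Si](C)(C)C`, is an open chain with a ketene at one end. C4 is the central carbon of that ketene, bonded to the oxygen and to C3. C3 keeps its hydrogen and links the ketene to C6. C6 keeps the isopropyl group. C1 keeps both its hydrogen and the trimethylsilyl group and now stands at the other end of the chain. The stereocentre of the reactant is gone, and the product instead has a double bond drawn with a defined geometry at C1.

As drawn, this reaction is an electrocyclic ring opening of a cyclobutenone to a vinylketene; a card of that class is counted over 42 such reactions that we have computed ourselves, each with a path that joins its two ends; all of them are computed here along the path that forms the new stereogenic double bond in the (E) form, and have an alkyl group as their varied group; the card was counted without this reaction, of which the same holds. At ωB97M-V/def2-TZVP//B3LYP-D3(BJ)/def2-SVP in the gas phase, all energies are electronic; a barrier counts from the minimum at the reactant end of the path. The card's median barrier, 29.1 kcal/mol, serves as the estimate for this reaction; eight of ten of the card's barriers lie between 25.0 kcal/mol and 33.3 kcal/mol. Tried on its own members, each left out in turn, the median of the others misses the calculated barrier by 2.5 kcal/mol on the mean; 48% of these estimates lie within two kcal/mol. Calculated, this reaction's barrier is 28.9 kcal/mol. This barrier lies inside the span in which eight of ten of the card's barriers lie. The estimate missed by 0.2 kcal/mol, too high; that is smaller than the card's mean error of 2.5 kcal/mol. At the saddle point, C4-C1 measures 2.09 Å to 2.19 Å in eight of ten of the card's reactions; the estimate, their median, is 2.12 Å, the calculated length 2.14 Å, 0.02 Å apart. Judged by how far the bond changes have come, the transition state is central.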